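`FC(F)(F)[C:7]([CH:5]=[CH2:9])=[CH2:6].C/[CH:2]=[CH:8]/[N+](=O)[O-]`

Look at the ring of six reacting atoms: C9, C5, C7 and C6 come from the diene `[CH2:9]=[CH:5][C:7](=[CH2:6])C(F)(F)F`, C2 and C8 from its partner `C/[CH:2]=[CH:8]/[N+](=O)[O-]`. C9-C2 forms and C6-C8 forms. C5-C7 rises to a double bond. C9-C5 drops to a single bond, C7-C6 drops to a single bond, and C2-C8 drops to a single bond. What comes out is the cyclohexene `C[C@H:2]1[CH2:9][CH:5]=[C:7](C(F)(F)F)[CH2:6][C@@H:8]1[N+](=O)[O-]`, with the trifluoromethyl group on C7, the nitro group on C8 and the methyl group on C2; the transition state is the exo one.

There is one saddle point, then. How high does it stand? And does that question have a single answer? You need a convention before any number means something: what follows is electronic energy at ωB97M-V/def2-TZVP on geometries from B3LYP-D3(BJ)/def2-SVP in the gas phase wherever nothing else is named, with each barrier counted from the separated molecules.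

In that convention the calculation finds a 15.8 kcal/mol barrier in electronic energy above the separated molecules at ωB97M-V/def2-TZVP//B3LYP-D3(BJ)/def2-SVP in the gas phase.

Now walk with me through the quantities that a barrier can be quoted in. What is zero-point energy? It is the vibrational energy that a molecule keeps even in its ground vibrational state. With it included you get a 17.7 kcal/mol barrier in electronic energy with zero-point energy above the separated molecules at ωB97M-V/def2-TZVP//B3LYP-D3(BJ)/def2-SVP in the gas phase. The enthalpy comes next, and here the computed value is a 16.9 kcal/mol barrier in enthalpy above the separated molecules at ωB97M-V/def2-TZVP//B3LYP-D3(BJ)/def2-SVP in the gas phase. Then the free energy, where the same saddle point shows a 31.2 kcal/mol barrier in free energy (harmonic, 1 atm) above the separated molecules at ωB97M-V/def2-TZVP//B3LYP-D3(BJ)/def2-SVP in the gas phase. Treat the low modes in the other way and you read a 32.0 kcal/mol barrier in free energy (low modes after Grimme, 1 atm) above the separated molecules at ωB97M-V/def2-TZVP//B3LYP-D3(BJ)/def2-SVP in the gas phase. And what does the standard state do? Keeping that treatment of the low modes, the other standard state leaves you with a 30.1 kcal/mol barrier in free energy (low modes after Grimme, 1 M) above the separated molecules at ωB97M-V/def2-TZVP//B3LYP-D3(BJ)/def2-SVP in the gas phase.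

That was the first thing you can vary. From where are you counting? There is a second starting point to look at. For it the optimised structures yield a 21.4 kcal/mol barrier in electronic energy above the complex of the two partners at ωB97M-V/def2-TZVP//B3LYP-D3(BJ)/def2-SVP in the gas phase. The free energy from this same starting point is a 25.3 kcal/mol barrier in free energy (harmonic, 1 atm) above the complex of the two partners at ωB97M-V/def2-TZVP//B3LYP-D3(BJ)/def2-SVP in the gas phase. How far apart do the two zeros lie at the level of the geometries? There, counted from the complex of the two partners the barrier in electronic energy at B3LYP-D3(BJ)/def2-SVP in the gas phase is 7.8 kcal/mol higher than counted from the separated molecules. Keep basis-set superposition in mind: with a double-zeta basis, partners that sit close use each other's basis functions, so the complex and the saddle point both come out a few kcal/mol too low relative to the separated molecules.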